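`O=[C:6]1[CH2:8][C@@H:3](c2cccc(C(F)(F)F)c2)[O:5]1`

Which bonds have to be made and broken among C3, C8, C6 and O5 in `O=[C:6]1[CH2:8][C@@H:3](c2cccc(C(F)(F)F)c2)[O:5]1>>O=[C:6]=[O:5].FC(F)(F)c1cccc([CH:3]=[CH2:8])c1`?

As drawn, from left to right, this step is a loss of carbon dioxide from a beta-lactone ([2+2] cycloreversion to an alkene).

What does the reactant hold? The beta-lactone is a four-membered ring of one oxygen and three carbons. Its ring atoms, in sequence, are O5, C6, C8 and C3, and C3 is bonded back to O5. All four ring bonds are drawn as single bonds.

What sits at each of these atoms? C6 is the carbonyl carbon: beyond its ring bonds to O5 and C8, it bears an oxygen outside the ring by a double bond. C8 is a methylene carbon and bears two hydrogens. C3 bears one hydrogen and an aryl group, and it is a stereocentre with the configuration as drawn. The aryl group is a benzene ring bonded directly to C3, with a trifluoromethyl group in the meta position. O5 bears nothing beyond its two ring bonds.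

Which bonds break? Two do: C8-C6 and C3-O5. These two ring bonds share no atom, and breaking both opens the ring into two separate molecules. Each of those molecules keeps one of the two remaining ring bonds.

What is new in the products? C8-C3 rises to a double bond, and this is the alkene: C3 bears the aryl group and one hydrogen, and C8 is a terminal methylene end. The stereocentre at C3 is gone. O5-C6 rises to a double bond, and this is carbon dioxide, in which C6 bears two doubly bonded oxygens.

Both barriers count from the reactant at its lowest located minimum, at B3LYP-D3(BJ)/def2-SVP, with geometries and harmonic frequencies of that level, as an ideal gas at 298.15 K and 1 atm; in this class one molecule passes through the saddle point. A Gibbs free energy of activation adds to the electronic barrier the changes in zero-point energy, thermal enthalpy and, times minus the temperature, entropy. A correction of -3.1 kcal/mol leads from 33.5 kcal/mol in electronic energy to 30.4 kcal/mol in free energy. The entropy term alone comes to -1.0 kcal/mol: a single molecule keeps its translation and nearly all its rotation on the way to the saddle point. 170 reactions counted for the class: a median correction of -2.9 kcal/mol, four in five between -3.4 kcal/mol and -2.3 kcal/mol; here it lies inside that range. Among these reactions a correction of -2.9 kcal/mol brought the electronic barrier to the one in free energy, within a margin of 0.6 kcal/mol, in at least four cases in five. For this reaction the median correction gives 30.6 kcal/mol, the computed barrier 30.4 kcal/mol: a gap of 0.2 kcal/mol, inside the margin.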